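Read the structures in `c1ccccc1O[C@@]([O-:3])([NH2+:1][C@@H]1[C@@H](Oc2c(cccc2)[N+](=O)[O-])C[C@H](N)C1)OC(C)(C)C.[c:5]1(cccc[nH:2]1)=[O:8]>>[OH:3][C@@](Oc1ccccc1)(OC(C)(C)C)[NH:1][C@@H]1[C@H](C[C@H](N)C1)Oc1c(cccc1)[N+](=O)[O-].[n:2]1[c:5](cccc1)[OH:8]` from the reacting atoms outward. In the substrate one central carbon carries four groups: a tert-butoxy oxygen, a phenoxy oxygen, O3 with a formal negative charge, and N1 with a formal positive charge. N1 bears two hydrogens, one of them H1, and joins a carbon ring that also holds an amino group and a nitrophenoxy group. In the pyridone, N2 bears H2 and is bonded to C5, and C5 carries O8 through a drawn double bond.

Which bonds have to change? Comparing the two sides, two bonds form, O3-H2 and H1-O8, and two bonds break, N1-H1 and N2-H2. O8-C5 turns into a single bond. Each partner gives up one hydrogen and takes up another. The step is a proton relay by way of 2-pyridone which converts a zwitterionic tetrahedral adduct into the neutral form.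

What should the structures alone imply for the saddle point? The forecaster reasoned that the strongly basic alkoxide should pull H2 close to O3 at the transition state. It argued that H2 leaving N2 should give the pyridone some pyridonate character. That character should make O8 basic enough to pull on H1. The forecaster concluded that this second transfer should be the less advanced, so H1 would remain closer to N1 than to O8.

And the height? The forecaster expected a tight reactant with both transferring hydrogens pulled toward their acceptors. It reasoned that the relay should need only slight reorganisation of the heavy atoms; it judged that the barrier should come mostly from compressing the donor and acceptor pairs and from the uneven progress of the two transfers.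

What do the bond lengths say? Begin with the hydrogens on nitrogen. The reactant has N1-H1 measuring 1.05 Å at the start of the path and an N2-H2 distance of 1.05 Å at the reactant end of the path. The saddle point shows lengths of 1.15 Å for O3-H2 and 1.41 Å for H1-O8 and 1.14 Å for N1-H1 and 1.35 Å for N2-H2 at the saddle. The forecast of 1.20 Å for O3-H2 turned out 0.05 Å too long. The guess of 1.40 Å for H1-O8 ended up 0.01 Å too short. On the other side, the product has O3-H2 of length 0.99 Å at the path's end and an H1-O8 distance of 1.00 Å at the path's end.

Another measure comes next: bond orders are Wiberg values, from GFN2-xTB. For the two forming bonds, the saddle point carries a bond order of 0.51 for O3-H2 at the transition state and a bond order of 0.25 for H1-O8. For the two breaking bonds, it carries a bond order of 0.62 for N1-H1 and a bond order of 0.36 for N2-H2. O8-C5 is drawn as a double bond in the pyridone and as a single bond in the product. At the transition state the pyridone ring shows a bond order of 1.37 for O8-C5 at the saddle.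

How high is the barrier? Coordinates and energies are those of a neural network potential named OrbMol v2. Gas-phase electronic energy is meant, measured from the minimum at the start of the path, unless noted; at the start of the path the molecules lie together as one complex. The calculation gives a barrier of 5.0 kcal/mol. The blind guess of 2.5 kcal/mol for the barrier came out 2.5 kcal/mol too low. The path was followed from one initial conformer.

And the balance of the step? The two sides differ by a -3.0 kcal/mol reaction energy between the minima at either end, where the products stay together as one complex. The potential aims to copy ωB97M-V in def2-TZVPD. The energy of the saddle point was lowered by three tenths of a kcal/mol, to agree with DFT on related steps.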